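`C/[CH:5]=[CH:1]/Cl.Clc1ccc([C:4](=[O:2])[O:6][OH:8])cc1>>C[C@H:5]1[C@H:1](Cl)[O:8]1.Clc1ccc([C:4]([OH:2])=[O:6])cc1`

`C/[CH:5]=[CH:1]/CC#N.Clc1ccc([C:4](=[O:2])[O:6][OH:8])cc1>>C[C@@H:5]1[C@@H:1](CC#N)[O:8]1.Clc1ccc([C:4]([OH:2])=[O:6])cc1`

Each of the two reactions drawn here, read from left to right, is an epoxidation of an alkene by a peracid (the Prilezhaev reaction).

The single change between the two structures lies on C1 of the alkene: the chloro member carries a chlorine atom there, and the cyanomethyl member carries a methylene group that bears a cyano group. This varied group stands directly on a reacting atom. C1 is one end of the carbon-carbon double bond. In the cyanomethyl member, the cyano group is joined to C1 through the methylene carbon. C5, the other alkene carbon, bears a methyl group, which stands trans to the varied group across the double bond. The oxidant is the same peracid in both members: a benzene ring with a chlorine atom para to the peracid group. In that group, C4 is doubly bonded to O2 and singly bonded to O6, and the chain continues through O8 to H8. The same bonds change in both members. C5-O8 and C1-O8 form, and O8-O6 breaks. O8-H8 breaks, and H8-O2 forms. C5-C1 drops to a single bond, O6-C4 rises to a double bond, and C4-O2 drops to a single bond. One product is an epoxide, a three-membered ring of two carbons and one oxygen, with the methyl group on one ring carbon and the varied group on the other. The second product is the carboxylic acid of the same chlorinated ring.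

The geometries come from B3LYP-D3(BJ)/def2-SVP for both levels; two barriers that lie 1.0 kcal/mol or less apart count as too close to call; the zero of both barriers is the separated molecules; the barriers are told in electronic energy, in the gas phase.

The chloro member comes to a barrier of 12.9 kcal/mol at B3LYP-D3(BJ)/def2-SVP, the cyanomethyl member to one of 11.5 kcal/mol: the two lie 1.4 kcal/mol apart, and the cyanomethyl member has the lower barrier.

At B3LYP-D3(BJ)/def2-TZVP one finds a barrier of 14.6 kcal/mol for the chloro member and of 13.2 kcal/mol for the cyanomethyl member; the cyanomethyl member's is the lower by 1.4 kcal/mol.

The chloro member's barrier moves by +1.7 kcal/mol from B3LYP-D3(BJ)/def2-SVP to B3LYP-D3(BJ)/def2-TZVP, the cyanomethyl member's by +1.7 kcal/mol: taken as the cyanomethyl member's barrier less the chloro member's, the gap is -1.4 kcal/mol before the change and after, no move to the tenth.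

Taking the counted pairs of the class together, 551 pairs of 404 reactions, a gap moves by 0.5 kcal/mol in the median where a barrier moves by 1.8 kcal/mol (sizes alone), and by 1.0 kcal/mol or less in eight pairs of ten; of the 390 pairs whose gap is called at B3LYP-D3(BJ)/def2-SVP, the order is kept at B3LYP-D3(BJ)/def2-TZVP by 355, turned round by none and too close to call for 35; this pair is among those counted.

Where a further pair of the class comes in, take the gap at B3LYP-D3(BJ)/def2-SVP as the estimate of the gap at B3LYP-D3(BJ)/def2-TZVP, usually to within 1.0 kcal/mol; the barriers themselves move at least twice as far: 1.8 kcal/mol in the median against 0.5 kcal/mol; what is counted is how the change of level carries through a pair, not the error of either level.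

The gap of this pair moves by 0.0 kcal/mol, which lies within the 1.0 kcal/mol of eight in ten; the pair's order holds: the cyanomethyl member has the lower barrier at B3LYP-D3(BJ)/def2-SVP and at B3LYP-D3(BJ)/def2-TZVP.

How often such an estimate holds was counted on some computed cases of the class; for further cases it may hold less often.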